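In `O=[S:2]1(=O)[CH2:5][CH:1]=[CH:4][C@H:8]1Cl` the sulfonyl group is part of a five-membered ring, and S2 is bonded to two carbons: C5, a methylene carbon, and C8, which bears a chlorine atom and one hydrogen. C1 and C4 carry the ring's double bond, with C1 next to C5 and C4 next to C8. The reaction `O=[S:2]1(=O)[CH2:5][CH:1]=[CH:4][C@H:8]1Cl>>O=[S:2]=O.Cl/[CH:8]=[CH:4]\[CH:1]=[CH2:5]` takes sulfur dioxide out of the ring and leaves the open chain `[CH2:5]=[CH:1]/[CH:4]=[CH:8]\Cl`, with the chlorine still on C8. Two bonds break, C5-S2 and C8-S2. In the same step C5-C1 rises to a double bond, C4-C8 rises to a double bond, and C1-C4 drops to a single bond. The saddle point of this step and the minima on both sides were optimised at B3LYP-D3(BJ)/def2-SVP, and every other level named below is a single point on those geometries. How high is the barrier at the level of the optimisation, and what is the energy of the whole reaction? What do the other levels give for this same saddle point?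

Barriers are counted from the reactant at its lowest located minimum; unless something else is named they are given in electronic energy, in the gas phase, at B3LYP-D3(BJ)/def2-SVP. The calculation finds a barrier in electronic energy above the reactant at its lowest located minimum at B3LYP-D3(BJ)/def2-SVP in the gas phase that comes to 20.1 kcal/mol. The whole reaction comes with a 1.1 kcal/mol reaction energy in electronic energy between the separate, relaxed molecules of the two sides at B3LYP-D3(BJ)/def2-SVP in the gas phase.

The next level keeps the functional and exchanges the basis set. These single points yield a barrier in electronic energy above the reactant at its lowest located minimum at B3LYP-D3(BJ)/6-31G(d)//B3LYP-D3(BJ)/def2-SVP in the gas phase that comes to 24.1 kcal/mol. For the reaction they yield a 5.4 kcal/mol reaction energy in electronic energy between the separate, relaxed molecules of the two sides at B3LYP-D3(BJ)/6-31G(d)//B3LYP-D3(BJ)/def2-SVP in the gas phase. Going from B3LYP-D3(BJ)/def2-SVP to B3LYP-D3(BJ)/6-31G(d)//B3LYP-D3(BJ)/def2-SVP, in electronic energy in the gas phase, raises the barrier, counted from the reactant at its lowest located minimum, by 3.9 kcal/mol.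

Another level keeps the basis set of the optimisation and exchanges the functional. The saddle point then has a barrier in electronic energy above the reactant at its lowest located minimum at ωB97X-D/def2-SVP//B3LYP-D3(BJ)/def2-SVP in the gas phase that comes to 28.8 kcal/mol. The two sides of the reaction are separated by a 4.7 kcal/mol reaction energy in electronic energy between the separate, relaxed molecules of the two sides at ωB97X-D/def2-SVP//B3LYP-D3(BJ)/def2-SVP in the gas phase. Going from B3LYP-D3(BJ)/def2-SVP to ωB97X-D/def2-SVP//B3LYP-D3(BJ)/def2-SVP, in electronic energy in the gas phase, raises the barrier, counted from the reactant at its lowest located minimum, by 8.7 kcal/mol.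

The remaining level differs from that of the optimisation in both functional and basis set. Here the calculation arrives at a barrier in electronic energy above the reactant at its lowest located minimum at ωB97M-V/def2-TZVP//B3LYP-D3(BJ)/def2-SVP in the gas phase that comes to 35.0 kcal/mol. The reaction comes with an 11.5 kcal/mol reaction energy in electronic energy between the separate, relaxed molecules of the two sides at ωB97M-V/def2-TZVP//B3LYP-D3(BJ)/def2-SVP in the gas phase. Going from B3LYP-D3(BJ)/def2-SVP to ωB97M-V/def2-TZVP//B3LYP-D3(BJ)/def2-SVP, in electronic energy in the gas phase, raises the barrier, counted from the reactant at its lowest located minimum, by 14.9 kcal/mol.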